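The atoms and every bond stay the same on both sides of this step, and start and end share one drawing: `[CH2:7]([c:5]1[c:4]([n:8]c(-c2ccccc2)nc1N)-[c:3]1[c:2]([CH3:6])ccc[cH:1]1)N`. Both geometries and energies were obtained with a neural network potential named OrbMol v2. The skeleton joins a pyrimidine ring to a benzene ring through the single bond C3-C4, with C4 on the pyrimidine ring and C3 on the benzene ring. The pyrimidine ring carries three further substituents: an aminomethyl group on C5, an amino group on the carbon next to C5, and a phenyl group on the carbon next to N8, across the ring from C5. No bond forms or breaks: this is the passage of two linked aromatic rings through a common plane. The moving part is thus named by one bond, C3-C4, and each ring travels as a unit around it. Four atoms flank this axis, two on each ring, and they set the scene for the whole motion. Around C3-C4, C5 bears a methylene carbon, N8 is bare, C2 bears a methyl group and C1 bears a hydrogen. The methylene carbon holds an amino group and the hydrogen called H7. The methyl group holds the hydrogen called H6, and H1 sits on C1.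

The drawing leaves several matters open. Which atoms meet as one ring swings past the other? How far from the plane of the pyrimidine ring does the benzene ring rest at each minimum? How near do the named hydrogens come to their partners at the top of the path? Does the axis itself give way? What does the passage cost, and do the two ends lie level?

Going through the plane brings C2 past N8 and C1 past C5. The passage with C2 facing C5 was not computed. The shape along the computed path is read at three points. At the transition state the twist about C3-C4 comes to 13°; it is about 65° in the first minimum and about 65° in the second minimum. The torsion C2-C3-C4-C5 measures 164° at the saddle. Two contacts mark the top of the path, one on each side of the axis. Where C2 passes N8, H6···N8 closes to 2.42 Å in the transition state. At the transition state, where C1 meets C5, H1···H7 is down to 1.72 Å. The axis and the angle beside it complete the picture. In the first minimum C3-C4 is 1.49 Å, at the transition state 1.51 Å, in the second minimum 1.49 Å. In the first minimum the angle C3-C4-N8 is 116°, at the saddle point 114°, in the second minimum 115°.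

The energies follow. The scale is gas-phase electronic energy, from the starting form, if nothing else is said. The passage requires a climb of 14.0 kcal/mol in electronic energy to the saddle point and 15.9 kcal/mol as the free energy of activation at 298 K (Grimme's treatment of low modes). A single initial conformer underlies the barrier. The end lies at 0.3 kcal/mol in electronic energy against the start, which counts as level. In free energy at 298 K the end lies at 0.4 kcal/mol against the start. The potential stands in for ωB97M-V with def2-TZVPD.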